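Question: for the cycloaddition `O=[N+]([O-])/[CH:4]=[CH:1]/[CH:9]=[CH2:3].C[N:5]=[O:2]>>C[N:5]1[CH2:3][CH:9]=[CH:1][C@@H:4]([N+](=O)[O-])[O:2]1`, how high is the barrier, how long are the two forming bonds at the saddle point, and where along the path does that saddle point lie?

On seeing the structures, the forecaster thought of a hetero Diels-Alder reaction, and it reasoned that the four carbons of the nitro-substituted diene and the two atoms of the nitroso group would close the ring. The forecaster reasoned that the nitroso nitrogen is the softer and more polarizable end, so its bond to the unsubstituted terminal carbon should be the closer contact. The oxygen end was thought to be harder and reluctant to bond. The forecaster argued that the nitro group pulls electron density from the carbon that bears it, so that carbon should give poorly to oxygen and the carbon-oxygen contact should stay at a greater distance. On the barrier, the forecaster reasoned that both components are short of electrons, so the pair would lack a good match and the climb should exceed that of an unsubstituted diene. The forecaster judged that both new bonds would still be long and the diene only partly reshaped, and it concluded that the transition state should be central.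

Now the structures as drawn. To fix the names, partner A is `[CH2:3]=[CH:9]/[CH:1]=[CH:4]/[N+](=O)[O-]`, which bears C1, C3, C4 and C9, and partner B is `C[N:5]=[O:2]`, which bears O2 and N5. C3 is the free methylene end of the diene, and C4 is the end that carries the nitro group. C3-N5 forms and C4-O2 forms, which gives a six-membered ring in the product. Inside the diene, C9-C1 rises to a double bond. C3-C9 drops to a single bond, C1-C4 drops to a single bond, and N5-O2 drops to a single bond. At the transition state the reacting atoms form a ring of six atoms, and the arrangement is endo.

The geometry of the saddle point comes next. On the nitrogen side, the optimised structure has C3-N5 measuring 1.97 Å at the transition state. For this distance, the forecast of 2.05 Å for C3-N5 is 0.08 Å longer than the calculated value and counts as a hit. On the oxygen side, the same structure has C4-O2 measuring 2.68 Å. The forecast of 2.45 Å for C4-O2 is 0.23 Å shorter than the calculated value. For scale, the finished ring shows C3-N5 measuring 1.45 Å at the product end of the path and C4-O2 measuring 1.38 Å.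

How far have the two bonds come in terms of bond order? A note on the terms: charges are IAO charges and bond orders are Wiberg bond orders in the IAO basis, at B3LYP-D3(BJ)/def2-SVP. In these terms, C3-N5 has covered 41% of the way to its product bond order at the transition state, and C4-O2 has covered 9% of the way to its product bond order. For the pair, the two forming bonds have made 25% of their change in bond order on average. As to the place of the saddle point on the path, the blind forecast that the transition state would be central does not hold: the saddle point is early.

The energies remain, and their convention is this: unless something else is named, an energy here is an electronic energy at ωB97M-V/def2-TZVP on geometries from B3LYP-D3(BJ)/def2-SVP in the gas phase, and a barrier is counted from the separated molecules. A split of the barrier at the level of the geometry is available, where the 9.8 kcal/mol of electronic energy to distort partner A, the 1.6 kcal/mol of electronic energy to distort partner B and the electronic interaction energy of -8.6 kcal/mol between them add up to the barrier of 2.8 kcal/mol in electronic energy above the separated molecules at B3LYP-D3(BJ)/def2-SVP in the gas phase. The ring closure as a whole comes with a -37.4 kcal/mol reaction energy in electronic energy between the separate, relaxed molecules of the two sides at ωB97M-V/def2-TZVP//B3LYP-D3(BJ)/def2-SVP in the gas phase. For the climb to the saddle point the calculation finds a 12.1 kcal/mol barrier in electronic energy above the separated molecules at ωB97M-V/def2-TZVP//B3LYP-D3(BJ)/def2-SVP in the gas phase. Concerning that height, the blind forecast of 15.5 kcal/mol for the barrier in electronic energy above the separated molecules at ωB97M-V/def2-TZVP//B3LYP-D3(BJ)/def2-SVP in the gas phase lies 3.4 kcal/mol over the calculated value.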